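On the board we have `C=[C:7]1C[CH:9]=[CH:11][O:5][O:6]1>>C=[C:7]1C[C@H:9]1/[CH:11]=[O+:5]\[O-:6]` and, under it, `C[C:12](=[C:13]=O)[C@H:10](C)N>>C[C@H:12]1[C:13](=O)[C@:10]1(C)N`. How close to each other do the barriers lie, for a cyclic peroxide that rearranges to a carbonyl oxide on a cyclopropane ring and for an amino ketene that shifts a hydrogen and closes to a cyclopropanone, when we count them in electronic energy and when we count them in free energy?

We take the first reaction and walk round its reactant, `C=[C:7]1C[CH:9]=[CH:11][O:5][O:6]1`. It is a six-membered ring made of four carbons and two oxygens. The two oxygens, O5 and O6, are neighbours, and we are looking at a cyclic peroxide. O6 is bonded to C7, and C7 also carries a methylene group outside the ring through a double bond. From C7 the ring goes on through an unlabelled methylene carbon to C9, C9 is doubly bonded to C11, and C11 is bonded to O5. We count the bonds to hydrogen off the drawing: two on the outer methylene, two on the ring methylene, one on C9 and one on C11, six in all.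

Now the changes. C7-O6 breaks, and the six-membered ring opens there. C7-C9 forms, and with the methylene carbon between them C7 and C9 now stand in a three-membered ring. C11-C9 drops to a single bond, and C11-O5 rises to a double bond. The product, `C=[C:7]1C[C@H:9]1/[CH:11]=[O+:5]\[O-:6]`, is a methylenecyclopropane with the outer methylene still on C7, and C9 carries a side arm in which C11 is doubly bonded to O5 and O5 holds O6. O5 is drawn with a positive formal charge and O6 with a negative one: a carbonyl oxide, which the reactant did not have. The oxygen-oxygen link is drawn on both sides of the arrow, and every hydrogen stays on the carbon where it began.

The second reaction starts from an open chain, `C[C:12](=[C:13]=O)[C@H:10](C)N`. C12 bears a methyl group and is doubly bonded to C13, and C13 is doubly bonded to oxygen, the cumulated pair of a ketene. The remaining neighbour of C12 is C10, a carbon with four different partners: C12, a methyl group, an amino group and the hydrogen H10. We count the bonds to hydrogen again: three on each methyl group, two on nitrogen and the one to H10, nine in all. C10-H10 breaks and C12-H10 forms, which moves the hydrogen from one carbon to its neighbour. C10-C13 forms, and the three carbons C10, C12 and C13 make a three-membered ring. C12-C13 drops to a single bond. In the calculation the reacting atoms form a ring of four atoms at the saddle point. The product, `C[C@H:12]1[C:13](=O)[C@:10]1(C)N`, is a cyclopropanone: C13 keeps its oxygen as a carbonyl group, C10 keeps methyl and amino, and C12 now has methyl and the former H10 and is drawn as a new stereocentre.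

We step back and look at what the two share. Each is an isomerisation, each ends with a three-membered carbon ring that was absent at the start, and in each a carbon-carbon double bond of the reactant is drawn single in the product. They also part in several places. The first reaction opens a ring while it closes another, the second begins with no ring. The first carries two oxygens and no nitrogen, the second one oxygen and an amino group. The first ends with formal charges on its oxygens, the second with none. The first leaves its hydrogens where they are, the second moves one. Setting the changing bonds of the two side by side, one or more of the bonds that form or break in the second reaction end at a hydrogen atom, in the first reaction none does; both start from one molecule and end as one.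

Each barrier is counted from the minimum at the reactant end of the path; all stand at ωB97M-V/def2-TZVP on geometries from B3LYP-D3(BJ)/def2-SVP in the gas phase. Temperature 298.15 K; zero-point and thermal terms from a frequency calculation at B3LYP-D3(BJ)/def2-SVP. The barrier of the first reaction, kind by kind, in kcal/mol: 67.3 (electronic energy), 65.3 (with zero-point energy), 65.2 (enthalpy), 65.6 (free energy, harmonic, 1 atm), 65.5 (free energy, low modes after Grimme, 1 M). For the second reaction, in kcal/mol: 68.2 in electronic energy, 64.9 with zero-point energy, 64.8 as an enthalpy, 65.3 as a free energy (harmonic, 1 atm), 65.0 as a free energy (low modes after Grimme, 1 M). A move of the standard state from 1 atm to 1 M changes neither free-energy barrier: one species goes in and one saddle point comes out in each reaction. The low modes' treatment after Grimme moves the first reaction's barrier by -0.1 and the second's by -0.3 kcal/mol in the last step, apart from the standard state.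

For the peroxide that becomes a carbonyl oxide, -2.0 kcal/mol is the first reaction's zero-point step; the 5,257 reactions from one molecule with no hydrogen among the atoms whose bonds form or break have a median of -1.9, with the first tenth at -3.3 and the last at -0.8 kcal/mol: it lies between the two tenths. In the ketene, where H10 goes from C10 to C12, -3.3 kcal/mol is the second reaction's zero-point step; the 830 reactions from one molecule, where a hydrogen goes from carbon to carbon, have a median of -3.7, with the first tenth at -5.2 and the last at -2.7 kcal/mol: it lies between the two tenths. With the two drawings next to each other, zero-point energy shifts the second reaction's barrier by -3.3 and the first reaction's by -2.0 kcal/mol; 1.3 kcal/mol lies between the two steps, and the lower one is the second reaction's. Next to our tally of bonds to hydrogen, the first reaction has six modes above 2,500 cm-1 in the reactant and six at the saddle point; the second has nine and eight; in both the first count equals the number of bonds to hydrogen atoms. For the hydrogen H10, whose bond C10-H10 breaks, the modes above 2,500 cm-1 move the first reaction's barrier by +0.3 and the second's by -4.3 kcal/mol: the second reaction's part is the lower by 4.6 kcal/mol; all other modes together move the first's by -2.3 and the second's by +1.0 kcal/mol. Taking the ketene as the one of our pair that moves a hydrogen, as in 79 of 100 pairs of this kind, the reaction with a hydrogen among the atoms whose bonds form or break has the lower zero-point step. The modes above 2,500 cm-1 are the stretches of the bonds to hydrogen; in the second reaction the hydrogen whose bond breaks has no such stretch at the saddle point, and that stretch's zero-point energy comes off the barrier. Back at the question we opened with, on the peroxide and the ketene, the two barriers lie within 1.0 kcal/mol of each other at both ends of the series, in electronic energy and in free energy (low modes after Grimme, 1 M).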